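How high is the barrier when a single step must carry a hydrogen from oxygen to carbon and join sulfur to the neighbouring carbon? The reaction as drawn is `Clc1ccccc1C[C:1]#[CH:8].C[S:6][OH:2]>>C[S@:6]([C:1](Cc1ccccc1Cl)=[CH2:8])=[O:2]`. The step drawn here, read from left to right, is a syn addition of a sulfenic acid to an alkyne over five centres, giving the vinyl sulfoxide. Partner A is `[CH:8]#[C:1]Cc1ccccc1Cl`, which bears C1 and C8, and partner B is `C[S:6][OH:2]`, which bears O2, H2 and S6. In partner A, C8 is the terminal alkyne carbon and carries its own hydrogen, while C1 bears a methylene group leading to a benzene ring with chlorine on the ring carbon next to the point of attachment. In partner B, S6 carries a methyl group and O2, and O2 carries H2. Reading across the arrow, C8-H2 and C1-S6 form and O2-H2 breaks. C8-C1 goes from a triple to a double bond, S6-O2 goes from a single to a double bond as drawn, and the sulfur keeps its methyl group and its oxygen in the vinyl sulfoxide. Does H2 leave O2 before it reaches C8, and where does sulfur stand in that motion?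

The saddle point has lengths of 1.45 Å for C8-H2 and 2.37 Å for C1-S6 and 1.15 Å for O2-H2 at the transition state. By bond order is meant the Wiberg bond order in the IAO basis, by charge the IAO charge, at B3LYP-D3(BJ)/def2-SVP. In these terms, C8-H2 stands at 37% of its change in bond order at the transition state, and O2-H2 stands at 38% of its change in bond order. For the other new bond, C1-S6 stands at 46% of its change in bond order. On the hydrogen transfer, O2-H2 and C8-H2 are about equally far along at the transition state, and along the path O2-H2 and C8-H2 change together. The alkyne link at this point shows C8-C1 with a bond order of 2.35 at the transition state. Where between reactant and product does this structure lie? The path has a single stage, and the transition state is central.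

Which partner gives electrons? On the orbital side, the gap from the HOMO of partner B to the LUMO of partner A at B3LYP-D3(BJ)/def2-SVP, 5.5 eV, is smaller than the gap from the HOMO of partner A to the LUMO of partner B at B3LYP-D3(BJ)/def2-SVP, 6.7 eV. For the charges, the calculation pairs S6 with a charge of 0.32 e at the reactant end of the path with S6 with a charge of 0.61 e at the transition state. Likewise, the terminal carbon appears as C8 with a charge of -0.25 e at the reactant end of the path and as C8 with a charge of -0.36 e at the transition state.

How high is the climb to this saddle point? What follows is electronic energy with zero-point energy at ωB97M-V/def2-TZVP on geometries from B3LYP-D3(BJ)/def2-SVP in the gas phase wherever nothing else is named, with each barrier counted from the separated molecules. The calculation puts the step at a barrier of 9.7 kcal/mol above the separated molecules, in electronic energy with zero-point energy at ωB97M-V/def2-TZVP//B3LYP-D3(BJ)/def2-SVP in the gas phase. What does it cost, in electronic energy, to bend each partner into shape? The electronic distortion energy of partner A at B3LYP-D3(BJ)/def2-SVP in the gas phase, 22.0 kcal/mol, is larger than that of partner B, 17.9 kcal/mol. The 22.0 kcal/mol of electronic energy to distort partner A, the 17.9 kcal/mol of electronic energy to distort partner B and the electronic interaction energy of -35.7 kcal/mol between them add up to the barrier of 4.2 kcal/mol in electronic energy above the separated molecules at B3LYP-D3(BJ)/def2-SVP in the gas phase. Where does the step end? The vinyl sulfoxide is reached with a reaction energy of -28.9 kcal/mol between the separate, relaxed molecules of the two sides, in electronic energy with zero-point energy at ωB97M-V/def2-TZVP//B3LYP-D3(BJ)/def2-SVP in the gas phase.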